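Start with the groups on the reacting atoms in `CC(C)(C)c1ccc[c:7]([O:6][C:4](C)=[S:3])c1>>CC(C)(C)c1ccc[c:7]([S:3][C:4](C)=[O:6])c1`: C7 is a carbon of a benzene ring and carries O6, and C4, the next atom along from O6, carries a methyl group and S3. The step drawn here, read from left to right, is a 1,3 shift of an aryl group from oxygen to sulfur in O-aryl thiono compounds.

Left-hand molecule, for my own reference: a thionoester of thioacetic acid. O6 is the link between the ring and C4, while S3 is the terminal atom, double-bonded to C4 and bonded to nothing else. Right-hand molecule: a thioester. Here S3 is the link between the ring and C4, and O6 is the terminal atom, the carbonyl oxygen on C4. The ring also has a tert-butyl group, with one ring carbon between its attachment point and C7, which makes it meta to the reacting carbon. Both ring neighbours of C7 carry only hydrogen. Every atom is drawn without a formal charge.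

New on the product side: C7-S3 forms. Gone from the reactant side: C7-O6 breaks, as C7 passes from O6 to S3. Within the acetyl-type unit, O6-C4 rises to a double bond and C4-S3 drops to a single bond.

The comparison is of electronic energies in the gas phase; a reaction energy is the difference between the reactant and the product, each at its lowest located minimum; the geometries come from B3LYP-D3(BJ)/def2-SVP and stay the same at both levels. For this step the calculation gives a reaction energy of -10.8 kcal/mol at M06-2X/def2-TZVP and of -11.9 kcal/mol at ωB97M-V/def2-TZVP: the reaction energy shifts by -1.1 kcal/mol. In this class, with 253 steps counted, the median shift is -1.2 kcal/mol, with eight of ten between -1.5 kcal/mol and -1.1 kcal/mol; among those counted, this step lies at the upper end of that span. With a further step of this class in hand, the reaction energy at ωB97M-V/def2-TZVP is estimated as the one at M06-2X/def2-TZVP less 1.2 kcal/mol, with a margin of 0.3 kcal/mol, that span's farthest reach from its median; it is the shift's spread that the margin measures: how near either level comes to the true value is another matter. This step by the rule: -10.8 kcal/mol less 1.2 kcal/mol comes to -12.0 kcal/mol; at ωB97M-V/def2-TZVP the calculation gives -11.9 kcal/mol, 0.1 kcal/mol away, inside the margin; taken over unchanged, the value at M06-2X/def2-TZVP would lie 1.1 kcal/mol from the one at ωB97M-V/def2-TZVP.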